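What sits on the reacting atoms? You can read it straight off the drawing: `C[C@@:5]1(c2ccncc2)[CH:1]=[CH:8][C:3]1=O>>C/[C:5](c1ccncc1)=[CH:1]/[CH:8]=[C:3]=O`. The step drawn here, read from left to right, is an electrocyclic ring opening of a cyclobutenone to a vinylketene.

Take the left-hand molecule. It is a four-membered carbon ring that holds a ketone and one carbon-carbon double bond. Which groups stand at the reacting atoms? C5 is the quaternary ring carbon and a stereocentre: it bears a methyl group and a pyridine ring, attached through the ring carbon opposite the nitrogen. C3 is the carbonyl carbon, with its oxygen. C1 and C8 are the two alkene carbons, each with one hydrogen.

What is gone on the right-hand side? The C3-C5 bond breaks, and that opens the ring. Which bonds are new? No bond forms between two atoms that were apart on the left. The new features are double bonds between atoms that were already joined: C1-C5 rises to a double bond, and C3-C8 rises to a double bond. Between them, C8-C1 drops to a single bond. The right-hand molecule is an open chain, with C3 and its oxygen as the ketene end. C5 is now an alkene carbon and no longer a stereocentre, and the drawing fixes the geometry of its new double bond, with the methyl group trans to C8.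

Each reaction energy is the difference between the minima at the two ends of the path: what the product side has, less what the reactant side has; throughout this class one molecule becomes another; geometries, harmonic frequencies and energies are all computed at B3LYP-D3(BJ)/def2-SVP in the gas phase; 298.15 K, every species an ideal gas at 1 atm. The correction of this step is -1.9 kcal/mol: its reaction energy is -7.3 kcal/mol in electronic energy and -9.2 kcal/mol in free energy. The number of molecules stays the same, so translation and nearly all rotation carry over: the entropy term alone comes to -1.6 kcal/mol; zero-point energy and thermal enthalpy make up the other -0.3 kcal/mol of the correction. Over 550 computed steps of every class in which one molecule becomes another (up to 23 non-hydrogen atoms), around a median of +0.7 kcal/mol, four in five of the corrections lie from -1.8 kcal/mol to +3.6 kcal/mol; so a step of no known class is estimated by its electronic reaction energy plus 0.7 kcal/mol, with 2.9 kcal/mol as the margin. Counting this class alone, 127 steps give a median correction of -1.6 kcal/mol, four in five between -2.4 kcal/mol and -0.8 kcal/mol; this step's own correction lies inside that range. The class's rule gives a further step's reaction energy in free energy as its electronic reaction energy less 1.6 kcal/mol, give or take 0.8 kcal/mol, that range's farthest reach from its median; both margins are on the correction between the two kinds of energy, neither on the level's own error. This step by the coarser rule: -6.6 kcal/mol, against -9.2 kcal/mol from the calculation, a gap of 2.6 kcal/mol, inside that rule's margin of 2.9 kcal/mol. Worked with the class's median, -7.3 kcal/mol less 1.6 kcal/mol comes to -8.9 kcal/mol, 0.3 kcal/mol from the computed -9.2 kcal/mol, inside the class's margin of 0.8 kcal/mol; on this step the class's rule is the closer of the two.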